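Which bonds change between the labelled atoms of `C/[N+:2]([CH2-:5])=[CH:3]/C.CC[C:1]#[C:4]C>>CC[C:1]1=[C:4](C)[C@@H:3](C)[N:2](C)[CH2:5]1`, and what sits at those atoms? The step drawn here, read from left to right, is a 1,3-dipolar cycloaddition of an azomethine ylide to an alkyne.

In the ylide `[CH2-:5]/[N+:2](C)=[CH:3]\C`, N2 carries a methyl group and a formal positive charge. C3 bears one hydrogen and a methyl group and is joined to N2 by a double bond. C5 is a methylene end with a formal negative charge, joined to N2 by a single bond. The alkyne `C[C:4]#[C:1]CC` is unsymmetrical: C1 bears an ethyl group and C4 a methyl group. Two bonds form, C3-C4 between the methyl-bearing carbons and C5-C1 between the methylene end and the ethyl-bearing carbon. C3-N2 drops to a single bond, and C4-C1 is a triple bond on the left of the drawing and a double bond on the right. The product `CC[C:1]1=[C:4](C)[C@@H:3](C)[N:2](C)[CH2:5]1` is a five-membered ring of N2, C3, C4, C1 and C5, and it has no formal charges. C3 is a stereocentre there, drawn with one configuration, with hydrogen, methyl, N2 and C4 as its four neighbours.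

The zero of every barrier is the separated molecules; the structures are the gas-phase ones throughout, and a solvent model is laid on them in single-point calculations; every barrier here is an electronic energy at B3LYP-D3(BJ)/def2-SVP. The barrier of this step is 2.1 kcal/mol in the gas phase, 4.8 kcal/mol in a conductor-like polarizable continuum model of acetonitrile; that makes a shift of +2.7 kcal/mol. Taking the 142 counted steps of the class together, the median of the shifts is +2.6 kcal/mol, and +1.8 kcal/mol to +3.2 kcal/mol is the span of eight in ten; this step belongs to those counted and lies within that span. Where a further step of this class comes in, add 2.6 kcal/mol to the value in the gas phase, and the result estimates that step's barrier in the conductor-like model of acetonitrile, the margin being 0.8 kcal/mol, the farthest that the span runs from its median; the margin is as wide as the shift scatters in the class and says nothing of a model's accuracy. Carried out on this step, the rule gives 2.1 kcal/mol plus 2.6 kcal/mol, that is 4.7 kcal/mol; in the conductor-like model of acetonitrile the calculation finds 4.8 kcal/mol, so that 0.1 kcal/mol lies between the two, inside the margin; with nothing added the gap would be 2.7 kcal/mol.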